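When `[CH:3]#[N+:1][CH2-:5]` meets `CCO[C:7]#[CH:9]`, which carbon of the triple bond ends up bonded to the methylene carbon C5?

Take the nitrogen compound. C3 carries one hydrogen and is triple-bonded to N1, which bears the formal plus charge. N1 also holds C5, a methylene end with the formal minus charge. The ends of this three-atom chain are C3 and C5, and each must find a new partner. The other molecule has a triple bond between C7 and C9: C7 carries the ethoxy group, and C9 carries one hydrogen. Two carbon ends meet two carbon ends, so a ring of five atoms closes, and it can close in two ways.

Path 1 is drawn as `[CH:3]#[N+:1][CH2-:5].CCO[C:7]#[CH:9]>>CCO[C:7]1=[CH:9][CH:3]=[N:1][CH2:5]1`. Here C3-C9 forms and C5-C7 forms. In `CCO[C:7]1=[CH:9][CH:3]=[N:1][CH2:5]1`, C5 joins N1 to C7, and C3, now doubly bonded to N1, is joined to C9, while C7-C9 has dropped from a triple to a double bond.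

Path 2 is drawn as `[CH:3]#[N+:1][CH2-:5].CCO[C:7]#[CH:9]>>CCO[C:7]1=[CH:9][CH2:5][N:1]=[CH:3]1`. Here C3-C7 forms and C5-C9 forms. In `CCO[C:7]1=[CH:9][CH2:5][N:1]=[CH:3]1`, C5 joins N1 to C9, and C3, now doubly bonded to N1, is joined to C7, while C7-C9 has again dropped from a triple to a double bond.

Three things are open. How far apart are the atoms of each new bond at the transition state? How high is each barrier? And does anything at the transition states tell the two paths apart?

Take the distances. Each path has two new bonds, and each new bond has its own distance at the transition state. Which of the two stands at the shorter distance on path 1? C5-C7 at the transition state of path 1, 2.35 Å, is shorter than C3-C9, 2.56 Å. And on path 2, where the atoms pair the other way round? C3-C7 at the transition state of path 2, 2.33 Å, is shorter than C5-C9, 2.65 Å.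

Next, the heights. Both paths start from the same two molecules, and each runs through one transition state on its way to a ring. Unless the sentence names something else, read every energy as electronic energy at ωB97M-V/def2-TZVP on geometries from B3LYP-D3(BJ)/def2-SVP in the gas phase and every barrier as measured from the separated molecules. In the calculation, the barrier in electronic energy above the separated molecules at ωB97M-V/def2-TZVP//B3LYP-D3(BJ)/def2-SVP in the gas phase on path 1, 9.2 kcal/mol, and that on path 2, 8.5 kcal/mol, are about the same.

Can the two barriers be told apart? Set side by side, the barrier in electronic energy above the separated molecules at ωB97M-V/def2-TZVP//B3LYP-D3(BJ)/def2-SVP in the gas phase of path 2 and that of path 1 lie 0.7 kcal/mol apart, which counts as about the same. As for a verdict, path 2 and path 1 lie too close to name a winner.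

Length is one view of a forming bond, and bond order is another. Bond orders are Wiberg bond orders in the IAO basis, at B3LYP-D3(BJ)/def2-SVP. Has one new bond come further than its companion on either path? At the transition state of path 1, C5-C7 and C3-C9 are about equally far along. The same question goes to the other pairing of the atoms: at the transition state of path 2, C3-C7 and C5-C9 are about equally far along.

And where do the saddle points stand on the way from the molecules to the ring? The transition state is early in both paths. Comparing the progress of the bonds on the two paths, the two paths are about the same in the mean share of their change in bond order that the two forming bonds have made and the synchronicity, all at the transition state.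

The two rings differ in their connections, with C5 joined to C7 in one and to C9 in the other. What separates them as products? The computed balance of each whole change is the next thing to read, and here the reaction energy in electronic energy between the separate, relaxed molecules of the two sides at ωB97M-V/def2-TZVP//B3LYP-D3(BJ)/def2-SVP in the gas phase on path 1, -106.6 kcal/mol, is lower than that on path 2, -104.6 kcal/mol.

One last look returns to the barriers: the barrier in electronic energy above the separated molecules at B3LYP-D3(BJ)/def2-SVP in the gas phase on path 1, 7.3 kcal/mol, and that on path 2, 6.8 kcal/mol, are about the same.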